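The forecaster was shown the drawn structures, the bonds that change, the level of theory and the medium, and it was shown no number of the calculation. The reaction as drawn is `C/[CH:4]=[C:5](/O)[CH:1]=O>>C[CH2:4][C:5](O)=[C:1]=O`. In the reactant, H1 stands on C1, the aldehyde carbon. C1 is joined to C5, which bears the hydroxyl group and a double bond to C4, and C4 bears the methyl group. In the product, the former H1 stands on C4, and C1 is doubly bonded both to C5 and to its oxygen. Four bonds are affected: C4-H1 forms, C1-H1 breaks, C5-C1 rises to a double bond and C5-C4 drops to a single bond. H1 must travel from C1 to C4, so C1, C5, C4 and H1 make up the ring of four reacting atoms at the transition state.

The forecaster reasoned that this was a shift of hydrogen across three carbons, and that a thermal shift of this kind was forbidden by orbital symmetry. It reasoned that H1 would have to pass over the middle of the frame, overlapping at once with lobes of opposite phase on C1 and C4. The forecaster judged that the product would lie above the reactant in energy. The forecaster argued that the reactant would enjoy full conjugation, while the product would be a cumulated arrangement. The forecaster reasoned that the forbidden character and the unfavourable balance should both push the barrier up. A forbidden shift that climbs in energy should have its transition state displaced toward the product side. The forecaster concluded that the transition state would be late. It expected C1-H1 to be the longer of the two bonds to H1 at that point.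

The energies come next, and what follows is electronic energy at B3LYP-D3(BJ)/def2-SVP in the gas phase wherever nothing else is named, with each barrier counted from the minimum at the reactant end of the path. How high is the climb from the enol to the top of the path? The calculation gives a barrier in electronic energy above the minimum at the reactant end of the path at B3LYP-D3(BJ)/def2-SVP in the gas phase that comes to 74.4 kcal/mol. The blind forecast of 72.0 kcal/mol for the barrier in electronic energy above the minimum at the reactant end of the path at B3LYP-D3(BJ)/def2-SVP in the gas phase was 2.4 kcal/mol too low. The two ends of the path are separated by a reaction energy of 17.9 kcal/mol in electronic energy between the minima at the two ends of the path at B3LYP-D3(BJ)/def2-SVP in the gas phase. As for the form of the path, the path has a single stage, and along the path C1-H1 and C4-H1 change together.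

The geometry of the migrating hydrogen is the next question. For the bond that breaks, the calculation has C1-H1 at 1.11 Å at the reactant end of the path and C1-H1 at 1.41 Å at the transition state. The forecast of 1.50 Å for C1-H1 was 0.09 Å too long, which counts as a hit. The bond that forms comes with C4-H1 at 1.10 Å at the product end of the path and C4-H1 at 1.51 Å at the transition state. The forecast of 1.40 Å for C4-H1 was 0.11 Å too short. Set side by side, C4-H1 at the transition state, 1.51 Å, is longer than C1-H1, 1.41 Å. The forecast that C1-H1 would be the longer of the two does not hold.

Electronic structure completes the account, and the charges are IAO charges and the bond orders are of Wiberg's kind, in the IAO basis. The migrating atom carries 0.11 e on H1 at the reactant end of the path and 0.08 e on H1 at the transition state. The carbon it leaves has 0.22 e on C1 at the reactant end of the path and 0.20 e on C1 at the transition state. The carbon that receives it has -0.15 e on C4 at the reactant end of the path and -0.11 e on C4 at the transition state.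

How far has each bond come at the top of the path? The two bonds to the hydrogen show a bond order of 0.41 for C4-H1 and a bond order of 0.44 for C1-H1. The carbon frame shows a bond order of 1.38 for C5-C1 and a bond order of 1.23 for C5-C4. In terms of progress, C4-H1 has made 43% of its change in bond order, and C1-H1 has made 51% of its change in bond order. On average the two forming and breaking bonds stand at 47% of their change in bond order, and the calculation records a synchronicity of 0.91 at the transition state. The blind forecast that the transition state would be late does not hold: the transition state is central.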